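`S([n:5]1cc([c:10]([F:1])[c:4]1-[c:3]1[cH:8]ccn[c:7]1[F:2])CNC)(=[O:9])(=O)c1cc(Cl)cnc1`

Begin with the neighbours of the C4-C3 bond in this molecule: `S([n:5]1cc([c:10]([F:1])[c:4]1-[c:3]1[cH:8]ccn[c:7]1[F:2])CNC)(=[O:9])(=O)c1cc(Cl)cnc1`. Next to the axis, C10 bears a fluorine, N5 bears a sulfonyl group, C8 bears a hydrogen and C7 bears a fluorine. That bond joins a pyrrole ring to a pyridine ring, and the sulfonyl group carries a second pyridine ring with a chlorine on it. The motion is a biaryl-type turn through the plane. A forecast from the drawing alone came first, and the calculation followed. OrbMol v2 (a neural network potential) yielded both geometries and energies.

The forecaster saw the flanking positions occupied, with H8 as the only light neighbour. Overlap across the bond seemed weak against those contacts, and the electron-pulling sulfonyl group drained it further. The forecaster therefore pictured a strongly twisted minimum, short of a right angle, with F2 leaning away from the sulfonyl oxygens and a weak contact kept between H8 and the sulfonyl group. In the flat form, the forecaster reasoned, the sulfonyl group had to pass H8 while F1 was pressed against F2, both at once. The sulfonyl passage looked like the heavier steric cost, though the fluorine pair also repelled each other through their lone pairs. Still, the substituents splayed outward on the pyrrole ring, the sulfonyl group could swing about its nitrogen bond, and the ring bonds could bend, which relieved much of the strain. The forecaster settled on a sizeable barrier, well below that of a fully hindered biaryl and too weak to hold the forms apart for long.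

Counting starts at the first minimum, in gas-phase electronic energy, unless said otherwise. The calculation found a saddle point 15.1 kcal/mol above the start in electronic energy. One starting conformer stands behind the barrier. For the barrier in electronic energy the guess was 13.0 kcal/mol, 2.1 kcal/mol too low. The free energy profile gives 16.1 kcal/mol as the free energy of activation at 298 K (low modes treated after Grimme). The same path carries 13.6 kcal/mol in electronic energy for the reverse step. Counted from the start, the final form is 1.5 kcal/mol higher in electronic energy. The angle between the two ring planes is about 60° before the turn, 8° in the transition structure and about 60° after the turn. The forecast of 65° for the twist at the start was about 5° too wide. At the transition state N5 faces C8 and C10 faces C7. Where N5 passes C8, O9···H8 closes to 1.98 Å in the transition structure. Where C10 passes C7, the nearest approach is F1···F2 at 2.38 Å. The dihedral angle N5-C4-C3-C7 is 168° in the transition structure. At the transition state the angle C4-C3-C7 comes to 123°; it is 121° before the turn and 123° after the turn. C4-C3 runs from 1.47 Å through 1.48 Å in the transition state to 1.47 Å. The potential was fitted to ωB97M-V/def2-TZVPD. In free energy at 298 K the end lies at 1.4 kcal/mol against the start. A second flat form, N5 beside C7, was left out.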